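`[H]/N=[C:8](/[O:1][CH:6]=C)[O:4]N`

Three groups sit on C8 in the reaction `[H]/N=[C:8](/[O:1][CH:6]=C)[O:4]N>>N=[C:8]=[O:1].C=[CH:6][O:4]N`: an imino group held by a double bond, and the oxygens O1 and O4 held by single bonds. Sorted by what happens to the bonds, this step stands with steps that start from one molecule, from two public data sets, recomputed at one level, in which likewise a carbon-oxygen bond forms, two carbon-oxygen bonds break and a carbon-oxygen single bond becomes a double bond. Of a structure only the changing bonds, and which of them have an atom in common, decide on membership; 10 non-hydrogen atoms is the largest member's size. Beyond O1 lies C6, a vinyl carbon that carries one hydrogen and a double bond to a terminal methylene group. Beyond O4 lies an amino nitrogen with two hydrogens, joined to O4 by a single bond. The reactant `[H]/N=[C:8](\[O:4]N)[O:1][CH:6]=C` is one open-chain molecule with no formal charge on any atom, and it splits into two molecules. C6-O1 breaks and C6-O4 forms, and the vinyl group thereby changes its oxygen from O1 to O4. C8-O4 breaks as well, and C8-O1 rises to a double bond. At the saddle point the reacting atoms C6, O1, C8 and O4 form a ring of four atoms. In `N=[C:8]=[O:1]` C8 now bears two double bonds, one to the imino nitrogen and one to O1, and in `C=[CH:6][O:4]N` O4 now bears C6 and the amino nitrogen. The two barriers told here count from the minimum at the reactant end of the path; in this class one molecule passes through the saddle point; all at B3LYP-D3(BJ)/def2-SVP in the gas phase, the geometries and harmonic frequencies too. The zero-point energy is the vibrational energy left at absolute zero; the saddle point's share less the starting point's is added to the electronic barrier. This step's barrier: 58.2 kcal/mol in electronic energy, 55.7 kcal/mol with zero-point energy; the correction is -2.5 kcal/mol. Among 110 steps of this class the correction runs from -3.4 kcal/mol to -1.6 kcal/mol in four cases of five, with -2.7 kcal/mol as its median; the step told here lies inside that range. A margin of 1.1 kcal/mol around the electronic barrier less 2.7 kcal/mol took in at least four in five of these steps: keep it for a further step. Checked on this step itself: 55.5 kcal/mol from the rule, 55.7 kcal/mol from the calculation, a distance of 0.2 kcal/mol, inside the margin.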